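Question: the enol `C[C:2](C)=[CH:4]O` and the amidine `[H]/N=[C:7](/C)[NH2:6]` can join in two orientations; which bonds change in each, and which orientation has which barrier?

Begin with the groups on the reacting atoms as drawn. In the enol, C2 bears two methyl groups and is double-bonded to C4. C4 bears one hydrogen and the hydroxyl group. In the amidine, C7 bears a methyl group, is double-bonded to the imine nitrogen and is single-bonded to N6, which is an amino nitrogen.

Both channels share one event. C7-N6 breaks, and C2-C4 drops to a single bond. The two ends of the broken bond are found in the product on the two carbons of the former double bond. The reacting atoms form a ring of four atoms at the transition state in both cases.

The fork lies in the orientation. In channel 2, C7-C2 forms and N6-C4 forms. The product is `[H]/N=[C:7](\C)[C:2](C)(C)[CH:4]([NH2:6])O`, in which amino and hydroxyl groups share C4 while C2 has four carbon neighbours. In channel 1, C7-C4 forms and N6-C2 forms. The product is `[H]/N=C(/C)C(O)C(C)(C)N`, in which the amino group stands on the carbon with the two methyl groups.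

From the structures alone, the forecaster reasoned that the oxygen would push electron density onto C2. It thought that C4 would be the end able to bear positive charge. The forecaster pictured C7 as the electrophilic centre and N6 as the leaving partner with electrons to give. Channel 2 should then be the pairing with matched polarity, and channel 1 would be the mismatched one. The forecaster thought that the two methyl groups on C2 would get in the way of the new bond to C7 in channel 2. The forecaster judged that the polarity would count for more, and it expected that channel 2 would have the lower barrier by a moderate margin.

For the energies, what follows is electronic energy at B3LYP-D3/TZVP in the gas phase wherever nothing else is named, with each barrier counted from the separate reactants, each as the data set optimised it on its own. The energies are the RGD1 data set's own, at B3LYP-D3/TZVP; the set assigned each saddle point to its reaction with a trained classifier and reports no path followed from any of them at a DFT level; bond orders and charges are ours, at B3LYP-D3(BJ)/def2-SVP on the data set's geometries. On the two barriers, the blind forecast that channel 2 would have the lower barrier does not hold: the barrier in electronic energy at B3LYP-D3/TZVP in the gas phase (above the separate reactants, each as the data set optimised it on its own) on channel 1, 54.9 kcal/mol, is lower than that on channel 2, 59.1 kcal/mol. As to the size of the gap, the blind forecast of 5.0 kcal/mol for the gap by which channel 2 would lie below the other, both barriers taken in electronic energy at B3LYP-D3/TZVP in the gas phase (above the separate reactants, each as the data set optimised it on its own), came out 9.2 kcal/mol too large.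

The verdict of the calculation: channel 1 has the lower barrier of the two channels told here, and the barrier in electronic energy at B3LYP-D3/TZVP in the gas phase (above the separate reactants, each as the data set optimised it on its own) of channel 2 lies 4.2 kcal/mol above that of channel 1.

Next come the product sides. Here the reaction energy in electronic energy at B3LYP-D3/TZVP in the gas phase (between the molecules of the two sides, each as the data set optimised it on its own) on channel 2, -12.2 kcal/mol, is lower than that on channel 1, -10.5 kcal/mol.

What sets the two saddle points apart? For this question, by bond order is meant the Wiberg bond order in the IAO basis, by charge the IAO charge, at B3LYP-D3(BJ)/def2-SVP on the data set's geometries. On their position, the transition state is central in both channels. In addition, the two channels are about the same in the mean share of their change in bond order that the three forming and breaking bonds have made, the charge on C7, the charge on N6 and the synchronicity, all at the transition state.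

Now the bonds of each channel. At the transition state of channel 2, C7-C2 is further along than N6-C4, and C7-C2 is further along than C7-N6 at the transition state of channel 2. For the other orientation, at the transition state of channel 1, N6-C2 is less advanced than C7-C4, and at the transition state of channel 1, C7-N6 is less advanced than C7-C4.

What remains is the charge on the two carbons of the enol. The computed structure has C4 with a charge of 0.20 e at the transition state of channel 2 and C2 with a charge of -0.07 e. Its counterpart has C2 with a charge of 0.20 e at the transition state of channel 1 and C4 with a charge of 0.00 e.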